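`COC/[CH:2]=[S+:1]/[O-:9].C[C:7]#[C:5]Br>>COC[C@@H:2]1[S:1][O:9][C:5](Br)=[C:7]1C`

`COC/[CH:2]=[S+:1]/[O-:9].C[C:7]#[C:5]c1ccoc1>>COC[C@H:2]1[S:1][O:9][C:5](c2ccoc2)=[C:7]1C`

Taken from left to right as drawn, the one reaction is a 1,3-dipolar cycloaddition of a sulfine (a thiocarbonyl oxide) to an alkyne and so is the other.

One group separates the two drawings: C5 of the alkyne bears a bromine atom in the bromo member and a 3-furyl ring in the 3-furyl member. Left-hand side of each: the sulfine, with C2 double-bonded to S1 and S1 carrying O9, S1 formally positive and O9 formally negative; beside it the alkyne, with C7 triple-bonded to C5. Right-hand side of each: one uncharged molecule built around a five-membered ring of C2, S1, O9, C5 and C7. Two bonds are new on the right, in both members: C2-C7 forms, joining the sulfine carbon to the methyl-bearing alkyne carbon, and O9-C5 forms, joining the sulfine oxygen to the alkyne carbon that bears the changed group. No link between atoms is gone. C2-S1 drops to a single bond, C7-C5 drops to a double bond, and the formal charges on S1 and O9 are gone. The bromine atom or the 3-furyl ring stands directly on C5 on both sides: an alkyne carbon on the left, a ring carbon on the right, bonded to O9 and double-bonded to C7. That puts the changed group on an atom whose bonds change.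

The four numbers rest on the structures optimised in the gas phase; a reaction energy is, for both members, the difference between the separate, relaxed molecules of the two sides, left-hand side subtracted from right-hand side; neither the kind of energy nor the level changes: each number is an electronic reaction energy at B3LYP-D3(BJ)/def2-SVP; lower means more negative or less positive, and a lower member is named only where the two differ by more than 1.0 kcal/mol.

In the gas phase the bromo member shows a reaction energy of -68.2 kcal/mol, the 3-furyl member one of -62.7 kcal/mol; the bromo member's reaction energy is the lower of the two, by 5.5 kcal/mol.

For the reaction energy in a conductor-like polarizable continuum model of toluene the calculation returns -65.7 kcal/mol for the bromo member and -60.3 kcal/mol for the 3-furyl member, so that the bromo member lies 5.4 kcal/mol lower.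

The difference, the 3-furyl member's reaction energy less the bromo member's, is what a formal exchange would cost or give: the 3-furyl member's reaction forwards together with the bromo member's backwards.

From the gas phase to the conductor-like model of toluene, +2.5 kcal/mol is the shift of the bromo member's reaction energy and +2.4 kcal/mol that of the 3-furyl member's; the difference reads +5.5 kcal/mol in the gas phase and +5.4 kcal/mol in the conductor-like model of toluene and so changes by 0.1 kcal/mol.

Within the class (566 counted pairs from 461 reactions), a pair's difference changes by a median of 0.3 kcal/mol, against 2.5 kcal/mol for a reaction energy alone, both as sizes; in eight pairs out of ten the change is 0.5 kcal/mol or less; for the 435 pairs that can be ranked in the gas phase, the ranking in the conductor-like model of toluene is the same in 422, reversed in none and too close to call in 13; that count includes this pair.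

If a further pair from the class is to be judged, the difference in the conductor-like model of toluene can be put equal to the one in the gas phase, a rule that is off by 0.5 kcal/mol or less eight times out of ten; the lower member stays the lower in 422 of 435 pairs that can be ranked; the 0.3 kcal/mol of a difference compares with 2.5 kcal/mol for a reaction energy on its own: at least double; the 0.5 kcal/mol reflects how the differences scatter, not how accurate the continuum model is.

Held against that rule, this pair's difference changes by 0.1 kcal/mol, within the rule's 0.5 kcal/mol; the bromo member stays the lower member, in the gas phase and in the conductor-like model of toluene.

How often such an estimate holds was counted on some computed cases of the class; for further cases it may hold less often.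

A basis as small as def2-SVP describes oxidised sulfur poorly. With the geometries unchanged, a better level, ωB97M-V/def2-TZVP, gives gas-phase reaction energies of -56.2 kcal/mol for the bromo member and -50.5 kcal/mol for the 3-furyl member.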